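`CC(C)/[C:4]([C:5](C)=[O:6])=[C:3](\C)[CH3:7]`

The carbonyl carbon C5 carries O6 and a methyl group, and it is bonded to C4. C4 also bears an isopropyl group and stands in a double bond to C3. C3 carries two methyl groups, and one of them is C7, which holds H7. The drawing places C7 cis to the carbonyl group. The oxygen O6 has no hydrogen in the reactant, and C7 has three. Read from C7, the chain of atoms runs through C3, C4 and C5 to O6. The reaction as drawn is `CC(C)/[C:4]([C:5](C)=[O:6])=[C:3](\C)[CH3:7]>>CC(C)/[C:4](=[C:5](\C)[OH:6])[C:3](C)=[CH2:7]`.

The step drawn here, read from left to right, is a [1,5] sigmatropic shift of hydrogen from a methyl group, cis to the carbonyl group, to the oxygen of an enone or enal, giving a dienol. H7-O6 forms and H7-C7 breaks. C7-C3 rises to a double bond, and C4-C5 rises to a double bond. C3-C4 drops to a single bond, and C5-O6 drops to a single bond. C3, C4 and C5 lie between the two ends of the shift. The product keeps the isopropyl group on C4, the methyl group on C5 and the second methyl group on C3. O6 carries the former H7 there, and C7 stands as a methylene end on C3 with two hydrogens.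

In what comes, energies are given in electronic energy at B3LYP-D3(BJ)/def2-SVP in the gas phase and a barrier is counted from the minimum at the reactant end of the path, unless something else is named. Here by bond order is meant the Wiberg bond order in the IAO basis, by charge the IAO charge.

The two bonds to look at are those at H7, namely H7-O6 and H7-C7. The point at 26% of the stretch of the path in which the bonds change has an electronic energy at B3LYP-D3(BJ)/def2-SVP in the gas phase of 19.2 kcal/mol above the minimum at the reactant end of the path, with 1.52 Å for H7-O6 (bond order 0.15), 1.15 Å for H7-C7 (0.74).

Where along the path does the transition state lie? The transition state lies at 42% of the stretch of the path in which the bonds change.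

How far have H7-O6 and H7-C7 changed there? The two forming and breaking bonds have made 52% of their change in bond order at the transition state, on average: by that measure (under 40% early, over 60% late) it is central; where it lies on the way, in per cent of the stretch, is another measure.

How high is that transition state above the reactant? The calculation finds a barrier that comes to 26.1 kcal/mol in electronic energy above the minimum at the reactant end of the path at B3LYP-D3(BJ)/def2-SVP in the gas phase. Right beside it stands a barrier that comes to 29.9 kcal/mol in electronic energy above the minimum at the reactant end of the path at ωB97M-V/def2-TZVP//B3LYP-D3(BJ)/def2-SVP in the gas phase.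

On the product side of the transition state, how do H7-O6 and H7-C7 stand? The point at 76% of the stretch of the path in which the bonds change has an electronic energy at B3LYP-D3(BJ)/def2-SVP in the gas phase of 16.0 kcal/mol above the minimum at the reactant end of the path, with 0.99 Å for H7-O6 (bond order 0.73), 1.75 Å for H7-C7 (0.10). From the point at 76% of that stretch the energy has 8.2 kcal/mol yet to fall to the minimum at the product end of the path. In the calculation the step has a reaction energy of 7.8 kcal/mol in electronic energy between the minima at the two ends of the path at B3LYP-D3(BJ)/def2-SVP in the gas phase.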